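A: If I take this one saddle point to other levels of theory, how far does its barrier differ from level to level?

B: Begin with the drawing, and read what sits where: `C[C-:8]([CH:4]=[CH2:6])[N+:1]#[C:2]C(F)(F)F>>C[C:8]1=[CH:4][CH2:6][C:2](C(F)(F)F)=[N:1]1`. On the left, C8 bears the methyl group and the formal negative charge, and it is bonded to N1, which bears the formal positive charge. C2 bears the trifluoromethyl group. The vinyl group hangs on C8 through C4, with C6 as its methylene end. Read along the chain and you pass C2, N1, C8, C4 and C6, five atoms in a row with C2 and C6 at the ends. Now look to the right. C2-C6 forms, and it closes a five-membered ring. C8-C4 rises to a double bond, C4-C6 drops to a single bond, and N1-C2 drops from a triple to a double bond. The methyl group stays on C8, the trifluoromethyl group stays on C2, and the product carries no formal charges. As drawn, from left to right, this step is a 1,5-electrocyclisation of a C-vinyl nitrile ylide.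

The saddle point and the minima on both sides were optimised at B3LYP-D3(BJ)/def2-SVP in the gas phase. The other two levels, B3LYP/6-31G(d) and B3LYP/def2-SVP, are single points on those geometries. That leaves two open questions. What does going to each of the other levels do to the barrier? And how high is the barrier at each level?

For the energies, unless something else is named, barriers are counted from the reactant at its lowest located minimum and given in electronic energy, in the gas phase, at B3LYP-D3(BJ)/def2-SVP. Take the shifts before the barriers themselves. First comes B3LYP/6-31G(d). With B3LYP-D3(BJ)/def2-SVP as the reference, B3LYP/6-31G(d)//B3LYP-D3(BJ)/def2-SVP moves the barrier, counted from the reactant at its lowest located minimum, by no more than 0.1 kcal/mol, in electronic energy in the gas phase: the two values count as about the same. Next comes B3LYP/def2-SVP. With B3LYP-D3(BJ)/def2-SVP as the reference, B3LYP/def2-SVP//B3LYP-D3(BJ)/def2-SVP gives a barrier, counted from the reactant at its lowest located minimum, that is 1.1 kcal/mol higher, in electronic energy in the gas phase.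

Now for the barriers themselves, with the geometry's own level at the head of the line. With the saddle point and the minima on both sides kept as optimised at B3LYP-D3(BJ)/def2-SVP, the barrier in electronic energy above the reactant at its lowest located minimum in the gas phase comes to 13.8 kcal/mol at B3LYP-D3(BJ)/def2-SVP, 13.7 kcal/mol at B3LYP/6-31G(d) and 14.9 kcal/mol at B3LYP/def2-SVP.

What about the end of the step, the closed ring set against the open reactant? The calculation has a reaction energy that comes to -43.5 kcal/mol in electronic energy between the reactant and the product, each at its lowest located minimum at B3LYP-D3(BJ)/def2-SVP in the gas phase. Beside it stands a reaction energy that comes to -44.3 kcal/mol in electronic energy between the reactant and the product, each at its lowest located minimum at B3LYP/6-31G(d)//B3LYP-D3(BJ)/def2-SVP in the gas phase. The third value is a reaction energy that comes to -42.7 kcal/mol in electronic energy between the reactant and the product, each at its lowest located minimum at B3LYP/def2-SVP//B3LYP-D3(BJ)/def2-SVP in the gas phase.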